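Notes on this step, for later use. The forecaster had the drawn structures, the list of bonds that change, the level and the medium. It had no number of the calculation: no energy, no length, no bond order.

The step as drawn: `CC[CH:5]([OH:2])[CH2:9]O.[NH:1]=[CH2:7]>>CC[CH:5]=[O:2].O[CH2:9][CH2:7][NH2:1]`. Partner A is `CC[CH:5]([OH:2])[CH2:9]O`, which bears O2, H2, C5 and C9, and partner B is `[CH2:7]=[NH:1]`, which bears N1 and C7.

Read the drawing first. Partner A carries two hydroxyl groups, one on C5 and one on C9, and C5 and C9 are neighbours. C5 also bears the ethyl group, and its hydroxyl is made up of O2 and H2. Partner B is just a double bond between C7 and N1. Two bonds form and two break. C9-C5 breaks and C9-C7 forms, so the methylene with the other hydroxyl moves from C5 to C7. H2-O2 breaks and N1-H2 forms, so H2 goes from oxygen to nitrogen. C5-O2 rises to a double bond and C7-N1 drops to a single bond. The products are the aldehyde `CC[CH:5]=[O:2]` and the amino alcohol `[NH2:1][CH2:7][CH2:9]O`. At the transition state the reacting atoms form a ring of six: H2, O2, C5, C9, C7 and N1.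

Now the forecast, from the drawing alone. The forecaster reasoned that moving a carbon would be much harder than moving a hydrogen. It argued that a carbon centre could not bridge two partners as easily as a proton could. It pictured C9 stretching away from C5 while still weakly bound to C7. The forecaster concluded that the cost of shifting that carbon would set the barrier. The forecaster expected C9-C7 to stay long at the saddle point because the carbon shift would lag. It reasoned that the proton transfer would run ahead, with N1-H2 already short and H2-O2 stretched. The forecaster concluded that the transition state would be central, since the proton would be advanced and the carbon shift partly done.

Now the calculation. The saddle point has a single imaginary frequency of 583i cm-1, and the path runs in one stage. Looking at what moves in that mode, H2-O2 makes up 49% of the stretching of the four forming and breaking bonds in the imaginary mode, and C9-C5 makes up 27% of the stretching of the four forming and breaking bonds in the imaginary mode. The two forming bonds have their shares as well: C9-C7 makes up 16% of the stretching of the four forming and breaking bonds in the imaginary mode, and N1-H2 makes up 8% of the stretching of the four forming and breaking bonds in the imaginary mode.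

On to the energies. The level is ωB97M-V/def2-TZVP//B3LYP-D3(BJ)/def2-SVP in the gas phase and the energies are given in electronic energy, unless something else is named; a barrier is counted from the separated molecules. Comparing the two ends of the step, the calculation has a -10.4 kcal/mol reaction energy in electronic energy between the separate, relaxed molecules of the two sides at ωB97M-V/def2-TZVP//B3LYP-D3(BJ)/def2-SVP in the gas phase. The next question is what the climb costs each partner. The 117.6 kcal/mol of electronic energy to distort partner A, the 5.8 kcal/mol of electronic energy to distort partner B and the electronic interaction energy of -73.6 kcal/mol between them add up to the barrier of 49.8 kcal/mol in electronic energy above the separated molecules at B3LYP-D3(BJ)/def2-SVP in the gas phase. Now the height itself. With the saddle point and the minima on both sides kept as optimised at B3LYP-D3(BJ)/def2-SVP, the barrier in electronic energy above the separated molecules in the gas phase comes to 49.8 kcal/mol at B3LYP-D3(BJ)/def2-SVP, 62.5 kcal/mol at M06-2X/def2-TZVP and 63.2 kcal/mol at ωB97M-V/def2-TZVP. The blind forecast of 45.0 kcal/mol for the barrier in electronic energy above the separated molecules at ωB97M-V/def2-TZVP//B3LYP-D3(BJ)/def2-SVP in the gas phase was 18.2 kcal/mol too low.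

For the frontier orbitals of the two partners, the gap from the HOMO of partner A to the LUMO of partner B at B3LYP-D3(BJ)/def2-SVP, 6.7 eV, is smaller than the gap from the HOMO of partner B to the LUMO of partner A at B3LYP-D3(BJ)/def2-SVP, 8.3 eV. A convention before the charges: bond orders are Wiberg bond orders in the IAO basis and charges are IAO charges, at B3LYP-D3(BJ)/def2-SVP. Between the partners, partner A has taken up 0.17 e of charge at the transition state, and partner B has given up 0.17 e of charge at the transition state.

Now the geometry, bond by bond. The new carbon-carbon bond C9-C7 ends as C9-C7 at 1.53 Å at the product end of the path, and at the saddle point the calculation has C9-C7 at 2.42 Å at the transition state. The forecast of 2.20 Å for C9-C7 was 0.22 Å too short. The transfer of H2 comes next. The new bond N1-H2 ends as N1-H2 at 1.02 Å at the product end of the path, and the optimised saddle point has N1-H2 at 1.08 Å at the transition state. The forecast of 1.30 Å for N1-H2 was 0.22 Å too long. The path also has C9-C5 at 1.53 Å at the reactant end of the path and C9-C5 at 2.11 Å at the transition state. It has H2-O2 at 0.98 Å at the reactant end of the path and H2-O2 at 1.53 Å at the transition state as well.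

Bond orders give the same saddle point in another measure: the bond order of N1-H2 at the transition state, 0.70, is larger than that of C9-C7, 0.27, and the bond order of C9-C5 at the transition state, 0.50, is larger than that of H2-O2, 0.19. The two bonds that stay in place between their atoms stand at a C5-O2 bond order of 1.38 at the transition state and a C7-N1 bond order of 1.55. How far has each bond come? C9-C7 has made 27% of its change in bond order, and N1-H2 has made 72% of its change in bond order. C9-C5 has made 48% of its change in bond order, and H2-O2 has made 76% of its change in bond order. On average the four forming and breaking bonds stand at 56% of their change in bond order. For the place of the saddle point on the path, the blind forecast that the transition state would be central holds: the transition state is central.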